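The bonds to be made and broken are named by the atom labels of the drawn reaction, `FC(F)(F)[C:1]#[N+:6][O-:5].FC(F)(F)/[N:4]=[CH:7]/c1ccccc1>>FC(F)(F)[C:1]1=[N:6][O:5][C@H:7](c2ccccc2)[N:4]1C(F)(F)F`. As drawn, from left to right, this step is a 1,3-dipolar cycloaddition of a nitrile oxide to an imine. The left side holds two molecules. The nitrile oxide `[O-:5][N+:6]#[C:1]C(F)(F)F` is built on the chain C1, N6, O5, with a trifluoromethyl group on C1, a triple bond C1-N6, a formal positive charge on N6 and a formal negative charge on O5. The imine `FC(F)(F)/[N:4]=[CH:7]/c1ccccc1` has a double bond N4-C7; N4 carries a second trifluoromethyl group, and C7 carries a phenyl group and one hydrogen. The right side holds one molecule, `FC(F)(F)[C:1]1=[N:6][O:5][C@H:7](c2ccccc2)[N:4]1C(F)(F)F`. Two bonds are new there: C1-N4 forms between the carbon of the nitrile oxide and the imine nitrogen, and O5-C7 forms between the oxygen of the nitrile oxide and the imine carbon. N4-C7 drops to a single bond. C1-N6, triple on the left, is a double bond on the right. No pair of atoms bonded on the left is parted on the right. The product contains a five-membered ring, in the order C1, N6, O5, C7, N4, and bears no formal charge. N4 has three neighbours, C1, C7 and the carbon of its trifluoromethyl group. C7 has four different neighbours, O5, N4, the phenyl group and hydrogen, and is drawn with one defined configuration. One set of geometries, optimised at B3LYP-D3(BJ)/def2-SVP, serves both levels; reaction energies are differences between the separate, relaxed molecules of the two sides; the energies are electronic, in the gas phase. From B3LYP-D3(BJ)/def2-SVP to ωB97M-V/def2-TZVP this step's reaction energy goes from -34.5 kcal/mol to -40.8 kcal/mol: a shift of -6.3 kcal/mol. For this class (74 counted steps), the median shift is -4.7 kcal/mol, with eight of ten between -6.1 kcal/mol and -3.9 kcal/mol; this step, one of those counted, lies under that span. For a further step of this class, the reaction energy at ωB97M-V/def2-TZVP is estimated as the one at B3LYP-D3(BJ)/def2-SVP less 4.7 kcal/mol, give or take 1.4 kcal/mol, as far as that span reaches from the median; what the margin covers is the shift's spread among the counted steps, not the error of either level. For this step the rule yields -34.5 kcal/mol less 4.7 kcal/mol, that is -39.2 kcal/mol, against -40.8 kcal/mol at ωB97M-V/def2-TZVP, a gap of 1.6 kcal/mol, outside the margin.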